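Question: for the step `C[C:8](N)(/[N:6]=[CH:5]\N)[CH3:4]>>C[C:8](=[NH2+])[N:6]([CH-:5]N)[CH3:4]`, how high is the barrier at each of the levels applied to the same optimised structures, and how does each differ from the value at the geometry's own level?

Answer. Start with the groups around the reacting atoms in `C[C:8](N)(/[N:6]=[CH:5]\N)[CH3:4]`. C8 is a carbon with four single bonds: to the methyl carbon C4, to a further methyl group, to an amino group and to the imine nitrogen N6. N6 is doubly bonded to C5, and C5 bears one hydrogen and an amino group of its own. In `C[C:8](=[NH2+])[N:6]([CH-:5]N)[CH3:4]` the methyl carbon C4 sits on N6. The bond C4-N6 forms and the bond C8-C4 breaks, so the methyl group moves from a carbon to the neighbouring nitrogen. As drawn, C5-N6 drops to a single bond and C5 carries a negative formal charge, while the amino nitrogen on C8 becomes doubly bonded and carries a positive one. At the saddle point C4, N6 and C8 form a three-membered ring of reacting atoms, and C5-N6 lies outside that ring.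

The saddle point and the minima on either side of it were optimised at B3LYP-D3(BJ)/def2-SVP, and every other level is a single point on those structures. Two things are open. What barrier does each level assign to this methyl shift? Which way, and by how much, does each value differ from that of the geometry's own level?

On conventions, what follows is electronic energy at B3LYP-D3(BJ)/def2-SVP in the gas phase wherever nothing else is named, with each barrier counted from the minimum at the reactant end of the path. For the methyl shift, keeping the structures of the saddle point and of the minima on both sides as B3LYP-D3(BJ)/def2-SVP gave them, the barrier in electronic energy above the minimum at the reactant end of the path in the gas phase is 74.0 kcal/mol at B3LYP-D3(BJ)/def2-SVP, 73.7 kcal/mol at B3LYP/def2-SVP, 83.3 kcal/mol at M06-2X/def2-TZVP and 84.5 kcal/mol at ωB97M-V/def2-TZVP.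

The reaction energy comes next: the geometry's own level yields a reaction energy of 40.5 kcal/mol in electronic energy between the minima at the two ends of the path at B3LYP-D3(BJ)/def2-SVP in the gas phase. The second level in the series has a reaction energy of 39.8 kcal/mol in electronic energy between the minima at the two ends of the path at B3LYP/def2-SVP//B3LYP-D3(BJ)/def2-SVP in the gas phase. The third level in the series has a reaction energy of 45.4 kcal/mol in electronic energy between the minima at the two ends of the path at M06-2X/def2-TZVP//B3LYP-D3(BJ)/def2-SVP in the gas phase. The fourth has a reaction energy of 47.5 kcal/mol in electronic energy between the minima at the two ends of the path at ωB97M-V/def2-TZVP//B3LYP-D3(BJ)/def2-SVP in the gas phase.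

Now the shifts of the barrier, in the same order of levels. Going from B3LYP-D3(BJ)/def2-SVP to B3LYP/def2-SVP//B3LYP-D3(BJ)/def2-SVP, in electronic energy in the gas phase, moves the barrier, counted from the minimum at the reactant end of the path, by 0.3 kcal/mol, which counts as about the same. Going from B3LYP-D3(BJ)/def2-SVP to M06-2X/def2-TZVP//B3LYP-D3(BJ)/def2-SVP, in electronic energy in the gas phase, raises the barrier, counted from the minimum at the reactant end of the path, by 9.3 kcal/mol. Going from B3LYP-D3(BJ)/def2-SVP to ωB97M-V/def2-TZVP//B3LYP-D3(BJ)/def2-SVP, in electronic energy in the gas phase, raises the barrier, counted from the minimum at the reactant end of the path, by 10.5 kcal/mol.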